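`C[CH:8]=[N+:9]=[N-:3].C[C:7](C)=[CH2:6]>>C[C@H:8]1[N:9]=[N:3][C:7](C)(C)[CH2:6]1`

`CC(=O)[CH:8]=[N+:9]=[N-:3].C[C:7](C)=[CH2:6]>>CC(=O)[C@@H:8]1[N:9]=[N:3][C:7](C)(C)[CH2:6]1`

As drawn, from left to right, either reaction is a 1,3-dipolar cycloaddition of a diazo compound to an alkene.

Single change between the two: the group on C8. The methyl member has a methyl group there, the acetyl member an acetyl group, bonded through its carbonyl carbon. C8 gains a bond in the reaction, so the changed group sits right on a reacting atom. Everything else is shared.

The diazo partner is diazoethane in the methyl member and diazoacetone in the acetyl member: C8 carries one hydrogen and is doubly bonded to N9, which has the positive formal charge, and N9 is doubly bonded to N3, which has the negative one. The alkene in both is isobutene, with a methylene end C6 doubly bonded to C7, and C7 carrying two methyl groups.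

Two bonds form, C8-C6 and N3-C7, closing the ring. Nothing is severed outright. C6-C7 drops to a single bond. C8-N9 drops to a single bond.

Each product is a five-membered ring running C8, N9, N3, C7, C6, with a nitrogen-nitrogen double bond in it. C7 holds the two methyl groups, and C6 is now a ring methylene. C8 keeps its hydrogen and its methyl or acetyl group, and is bonded to N9 and C6.

For either member a barrier is the height above the separated molecules; no lower barrier is named where the two lie within 1.0 kcal/mol; no structure is optimised anew in the solvent model: the geometries are the gas-phase ones; the numbers compared are electronic energies at B3LYP-D3(BJ)/def2-SVP.

For the methyl member the barrier in the gas phase is 12.2 kcal/mol, for the acetyl member it is 16.3 kcal/mol: the methyl member has the lower barrier, by 4.1 kcal/mol.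

The methyl member comes to a barrier of 13.1 kcal/mol in a conductor-like polarizable continuum model of acetonitrile, the acetyl member to one of 17.8 kcal/mol; the gap is 4.7 kcal/mol, and the lower barrier is the methyl member's.

Set against the gas phase, the conductor-like model of acetonitrile moves the methyl member's barrier by +0.9 kcal/mol and the acetyl member's by +1.5 kcal/mol; taken as the acetyl member's barrier less the methyl member's, the gap is +4.1 kcal/mol in the gas phase and +4.7 kcal/mol in the conductor-like model of acetonitrile, a move of 0.6 kcal/mol.

Across 120 counted pairs of 137 reactions in this class, a gap moves by 0.5 kcal/mol in the median where a barrier moves by 0.8 kcal/mol (sizes alone), and by 1.1 kcal/mol or less in eight pairs of ten; among the 100 pairs with a called gap in the gas phase the order is the same in the conductor-like model of acetonitrile for 95, the other way round for none and too close to call for 5; this pair is among those counted.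

If a further pair of this class is in question, the gap in the conductor-like model of acetonitrile is usually found within 1.1 kcal/mol of the gap in the gas phase; a barrier by itself moves by 0.8 kcal/mol in the median, more than a gap (0.5 kcal/mol) but less than twice as far; none of these numbers says how accurate the continuum model is.

With 0.6 kcal/mol, the move of this pair's gap lies within the allowance of 1.1 kcal/mol; the pair's order holds: the methyl member has the lower barrier in the gas phase and in the conductor-like model of acetonitrile.

How often such an estimate holds was counted on some computed cases of the class; for further cases it may hold less often.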